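`[BH3-:3][NH3+:6].C[C@H](c1c(F)c(F)c(F)c(F)c1F)[CH:1]=[O:5]`

H6-O5 and H3-C1 have to be made, and H6-N6 and B3-H3 have to be broken, in `[BH3-:3][NH3+:6].C[C@H](c1c(F)c(F)c(F)c(F)c1F)[CH:1]=[O:5]>>[BH2:3][NH2:6].C[C@H](c1c(F)c(F)c(F)c(F)c1F)[CH2:1][OH:5]`. The step drawn here, read from left to right, is a transfer of two hydrogens from an amine borane to a carbonyl group. The amine borane on the left is `[BH3-:3][NH3+:6]`: boron B3 and nitrogen N6 each carry three hydrogens, and the drawing puts a formal minus charge on B3 and a formal plus charge on N6. Its partner is the aldehyde `C[C@@H]([CH:1]=[O:5])c1c(F)c(F)c(F)c(F)c1F`, with C1 as the carbonyl carbon and O5 as the carbonyl oxygen. Apart from O5 and its own hydrogen, C1 is attached to a stereocentre that bears a methyl group and a pentafluorophenyl ring. Two hydrogens pass from the amine borane to the aldehyde, one from B3 and one from N6. At boron, B3-H3 breaks, and H3-C1 forms as a new bond, which gives C1 a second hydrogen. At nitrogen, H6-N6 breaks, and H6-O5 forms as a new bond, which turns O5 into a hydroxyl oxygen. C1-O5 drops to a single bond. On the right stand two neutral molecules. One is the aminoborane `[BH2:3][NH2:6]`, in which B3 and N6 each carry two hydrogens and the drawing shows no formal charges. The other is the primary alcohol `C[C@@H]([CH2:1][OH:5])c1c(F)c(F)c(F)c(F)c1F`, in which C1 is now a methylene carbon bearing the hydroxyl group. A single level serves throughout, B3LYP-D3(BJ)/def2-SVP in the gas phase, for geometries and harmonic frequencies too; throughout this class two molecules become two others; each reaction energy is the difference between the separate, relaxed molecules of the two sides: what the product side has, less what the reactant side has. This step has an electronic reaction energy of -22.3 kcal/mol; with zero-point energy it stands at -20.6 kcal/mol: a correction of +1.7 kcal/mol. The correction is a change in zero-point energy, the energy that every vibration keeps even at absolute zero: the product side's less the reactant side's. Across all classes, over 2,071 computed steps in which two molecules become two others (none larger than 23 non-hydrogen atoms), the corrections centre on a median of +1.2 kcal/mol, with four in five between -0.2 kcal/mol and +1.8 kcal/mol; without a class to go by, the estimate is the electronic reaction energy plus 1.2 kcal/mol, give or take 1.4 kcal/mol. A step run backwards has the opposite correction, though, so that estimate holds only for steps like those counted. +1.7 kcal/mol is the median correction of 296 counted steps of this one class; four in five of them lie from +1.1 kcal/mol to +2.2 kcal/mol; this step's own correction lies inside that range. For a further step of the class: add 1.7 kcal/mol to its electronic reaction energy to obtain the one with zero-point energy; margin 0.6 kcal/mol, as far as that range reaches from the median; such a margin covers the correction alone and says nothing of how accurate either reaction energy is. For this step the count of molecules alone leads to -21.1 kcal/mol, the calculation to -20.6 kcal/mol: a gap of 0.5 kcal/mol, inside the count's margin of 1.4 kcal/mol. The class's rule on this step: -22.3 kcal/mol plus 1.7 kcal/mol gives -20.6 kcal/mol, which is the computed value to the tenth; on this step the class's rule is the closer of the two.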